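`CCO[C:8]1=[CH:4][CH:5]=[CH:2][C:6](C)(C)[S:3]1`

The bonds that have to be made and broken lie between the labelled atoms S3, C8, C4, C5, C2 and C6 of `CCO[C:8]1=[CH:4][CH:5]=[CH:2][C:6](C)(C)[S:3]1>>CCO[C:8](/[CH:4]=[CH:5]\[CH:2]=[C:6](C)C)=[S:3]`. As drawn, from left to right, this step is a six-electron ring opening of a 2H-thiopyran, in which the bond from sulfur to the saturated ring carbon breaks, to an open-chain thiocarbonyl compound with a cis middle double bond.

S3-C6 breaks. S3-C8 rises to a double bond, C6-C2 rises to a double bond, and C5-C4 rises to a double bond. C2-C5 drops to a single bond, and C4-C8 drops to a single bond. The product side holds no bond between atoms that are unconnected on the reactant side.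

On the left stands a six-membered ring of one sulfur and five carbons, read round as S3, C8, C4, C5, C2 and C6. C8 carries an ethoxy group, and C6 carries two methyl groups. On the right stands an open chain of S3, C8, C4, C5, C2 and C6 in that sequence, with double bonds alternating along it from the sulfur end. The ethoxy group on C8 makes the thiocarbonyl carbon an oxygen-bearing one, and the two methyl groups on C6 stand at the far end of the chain. C2, C4 and C5 each carry one hydrogen.

Each reaction energy is taken between the reactant and the product, each at its lowest located minimum; one set of geometries, optimised at B3LYP-D3(BJ)/def2-SVP, serves both levels; the comparison is of electronic energies in the gas phase. At B3LYP-D3(BJ)/def2-SVP this step's reaction energy is -1.3 kcal/mol; at ωB97M-V/def2-TZVP it is 5.5 kcal/mol: a shift of +6.8 kcal/mol; so the reaction energy changes sign with the level. Over 290 counted steps of this class, the median shift is +5.6 kcal/mol, with eight of ten between +3.8 kcal/mol and +7.0 kcal/mol; among those counted, this step lies inside that span. On a further step of the class, add 5.6 kcal/mol to the value at B3LYP-D3(BJ)/def2-SVP, and the result estimates its reaction energy at ωB97M-V/def2-TZVP; the margin is 1.8 kcal/mol, as far as that span reaches from the median; the margin is on the shift between the two levels alone, not on how accurate either level is. Worked on this step, -1.3 kcal/mol plus 5.6 kcal/mol makes 4.3 kcal/mol; the calculation at ωB97M-V/def2-TZVP has 5.5 kcal/mol, 1.2 kcal/mol away, inside the margin.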